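Which bonds have to be made and broken, label by label, in `CN(C)C(=O)[C@@H:4](C)[CH2:2][O:9][C:6](C)=[O:1]>>C[C:6]([OH:1])=[O:9].CN(C)C(=O)[C:4](C)=[CH2:2]`?

The step drawn here, read from left to right, is an ester pyrolysis (syn elimination of an acid from a carboxylic or carbonic ester).

What is the molecule on the left? It is `C[C:6](=[O:1])[O:9][CH2:2][C@H:4](C)C(=O)N(C)C`, an acetate ester. Its carbonyl carbon C6 bears a methyl group, a double bond to O1 and a single bond to O9. O9 links C6 to the methylene carbon C2, and C2 is joined to C4.

What stands on the right? There are two molecules. `CC(=O)O` is acetic acid, with H4 as its hydroxyl hydrogen. `[CH2:2]=[C:4](C)C(=O)N(C)C` is an unsaturated amide, in which C2 is a methylene end.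

What happens to the bonds asked about at the start? H4-O1 is the new bond, and H4-C4 and C2-O9 break. H4 passes from C4 to O1, and O9 leaves C2. C4-C2 rises to a double bond. O9-C6 rises to a double bond, and C6-O1 drops to a single bond.

What sits at C4? It carries a methyl group and the dimethylamide group. On the left C4 is a stereocentre as drawn, and on the right it is none.

A reaction energy is the difference between the separate, relaxed molecules of the two sides; electronic energies in the gas phase are used throughout; the two levels differ in how the energy is computed, not in the structures: the geometries are those of B3LYP-D3(BJ)/def2-SVP.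

From B3LYP/def2-SVP to B3LYP-D3(BJ)/def2-SVP this step's reaction energy goes from 14.2 kcal/mol to 21.2 kcal/mol; the shift is +7.0 kcal/mol.

In this class, with 220 steps counted, shifts run from +3.9 kcal/mol to +6.5 kcal/mol in eight cases of ten, with a median of +4.8 kcal/mol; this step is among those counted and lies over that span.

Given a further step of the class, its reaction energy at B3LYP/def2-SVP plus 4.8 kcal/mol stands for the one at B3LYP-D3(BJ)/def2-SVP, usually to within 1.7 kcal/mol, that span's farthest reach from its median; the margin is on the shift between the two levels alone, not on how accurate either level is.

Worked on this step, 14.2 kcal/mol plus 4.8 kcal/mol makes 19.0 kcal/mol, where B3LYP-D3(BJ)/def2-SVP gives 21.2 kcal/mol, a gap of 2.2 kcal/mol, outside the margin.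

How often such an estimate holds was counted on some computed cases of the class; for further cases it may hold less often.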